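What sits on the reacting atoms of `CNC(=O)[C@H]1C[C@@H:7]2[CH:2]=[CH:3][C@@:4]1(C(=O)OC)[C:8](=O)[O:1]2>>CNC(=O)[C@H]1C[CH:7]=[CH:2][CH:3]=[C:4]1C(=O)OC.O=[C:8]=[O:1]`? C4 bears the ester group, a methyl ester, and has no hydrogen. Its ring neighbour bears the methylamide group and one hydrogen. C7 has one hydrogen, and a methylene group joins it to that amide-bearing carbon.

The step drawn here, read from left to right, is a retro-Diels-Alder loss of carbon dioxide from the bicyclic adduct of a 2-pyrone and an alkene.

What is the molecule on the left? It is bicyclic: a carbocycle of six ring atoms with one double bond, spanned by a bridge of two atoms. The bridge runs from C4 through the carbonyl carbon C8 and the oxygen O1 to C7. The double bond lies between C2 and C3, and these two atoms link C7 to C4 on the other side of the carbocycle.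

What stands on the right? There are two molecules. One is `CNC(=O)[C@H]1CC=CC=C1C(=O)OC`, a carbocycle of six ring atoms with two double bonds. The other is `O=[C:8]=[O:1]`, carbon dioxide, built from C8, O1 and the carbonyl oxygen of C8.

Which bonds are gone? C4-C8 breaks and C7-O1 breaks. No pair of atoms that stands apart on the left is bonded on the right.

What becomes of the remaining bonds between the labelled atoms? C4-C3 rises to a double bond, and C2-C7 rises to a double bond. C3-C2 drops to a single bond. O1-C8 rises to a double bond. The ester group on the right stands on a doubly bonded C4, and C7 keeps its one hydrogen on a doubly bonded carbon.

A reaction energy is the difference between the separate, relaxed molecules of the two sides; the comparison is of electronic energies in the gas phase; the geometries come from B3LYP-D3(BJ)/def2-SVP and stay the same at both levels.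

For this step the calculation gives a reaction energy of -13.1 kcal/mol at M06-2X/def2-TZVP and of -10.6 kcal/mol at ωB97M-V/def2-TZVP: a shift of +2.5 kcal/mol.

For this class (384 counted steps), the same change of level shifts the reaction energy by +1.8 kcal/mol in the median, by +1.4 kcal/mol to +2.4 kcal/mol in eight of ten; this step, one of those counted, lies over that span.

On a further step of the class, add 1.8 kcal/mol to the value at M06-2X/def2-TZVP, and the result estimates that step's reaction energy at ωB97M-V/def2-TZVP, with a margin of 0.6 kcal/mol, that span's farthest reach from its median; the margin tells how well the one level can stand in for the other in this class, not how accurate either is.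

Applied to this step, the rule turns -13.1 kcal/mol into -11.3 kcal/mol (plus 1.8 kcal/mol); the calculation at ωB97M-V/def2-TZVP has -10.6 kcal/mol; the two values lie 0.7 kcal/mol apart, outside the margin.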